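`N#C[C:6]1=[CH:3][CH:5]=[CH:7]C1.N#C[CH:9]=[CH2:4]`

Question: what does replacing the cyano group on C6 of the diene by chlorine do to the barrier of its endo cycloaddition with acrylonitrile, and to the transition state?

The cyano member is `N#C[C:6]1=[CH:3][CH:5]=[CH:7]C1.N#C[CH:9]=[CH2:4]>>N#C[C@:6]12C[C@H:7]([CH:5]=[CH:3]1)[CH2:4][C@@H:9]2C#N`, the chloro member `Cl[C:6]1=[CH:3][CH:5]=[CH:7]C1.N#C[CH:9]=[CH2:4]>>N#C[C@@H:9]1[C@@:6]2(Cl)C[C@H:7]([CH:5]=[CH:3]2)[CH2:4]1`. In each, a five-membered ring diene meets the alkene `[CH2:4]=[CH:9]C#N`. C6-C9 forms and C7-C4 forms. The varied group sits directly on C6, an atom that gains a bond. Its new neighbour C9 carries the cyano group of the alkene. C7 and C4 carry only hydrogen besides their ring or chain neighbours. The reacting atoms form a ring of six atoms at the transition state, endo in both members.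

From the structures, the forecaster reasoned that the alkene would take up electron density from the diene. It reasoned that chlorine on C6 would pull density through the single bond and would give some back through its lone pairs. A cyano group at the same place was expected to weaken the donating ability of the diene and its contribution at C6. The forecaster argued that two cyano groups on neighbouring carbons would also repel each other through their dipoles. It therefore expected the chloro member to have the lower barrier, with a gap that should be clearly visible.

A word on conventions: unless something else is named, an energy here is an electronic energy at ωB97M-V/def2-TZVP on geometries from B3LYP-D3(BJ)/def2-SVP in the gas phase, and a barrier is counted from the separated molecules. On the order of the two members, the blind forecast that the chloro member would have the lower barrier holds: the barrier in electronic energy above the separated molecules at ωB97M-V/def2-TZVP//B3LYP-D3(BJ)/def2-SVP in the gas phase for the cyano member, 16.3 kcal/mol, is higher than that for the chloro member, 14.2 kcal/mol. Stated as a difference, the barrier in electronic energy above the separated molecules at ωB97M-V/def2-TZVP//B3LYP-D3(BJ)/def2-SVP in the gas phase of the cyano member lies 2.1 kcal/mol above that of the chloro member. The blind forecast of 2.5 kcal/mol for the gap by which the chloro member would lie below the other, both barriers taken in electronic energy above the separated molecules at ωB97M-V/def2-TZVP//B3LYP-D3(BJ)/def2-SVP in the gas phase, came out 0.4 kcal/mol too large, which counts as a hit.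

The group stands on C6. The bond to ask about next is C6-C9. In the optimised structures, C6-C9 at the transition state of the chloro member, 2.39 Å, is shorter than that bond at the transition state of the cyano member, 2.44 Å. At the unsubstituted end of the diene, C7-C4 at the transition state of the chloro member, 2.09 Å, is longer than that bond at the transition state of the cyano member, 2.04 Å. Within the cyano member, C7-C4 at the transition state of the cyano member, 2.04 Å, is shorter than C6-C9, 2.44 Å; within the chloro member, C7-C4 at the transition state of the chloro member, 2.09 Å, is shorter than C6-C9, 2.39 Å.

Lengths alone leave open how far each bond has changed, and for that the bond orders are of Wiberg's kind, in the IAO basis, at B3LYP-D3(BJ)/def2-SVP. By this count, at the transition state of the cyano member, C6-C9 is less advanced than C7-C4. Across the pair, the two members are about the same in the share of its change in bond order that C6-C9 has made and the share of its change in bond order that C7-C4 has made, all at the transition state. As to the place of the saddle point on the path, the transition state is early in both members.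

Where the step ends is the next thing to look at: the reaction energy in electronic energy between the separate, relaxed molecules of the two sides at ωB97M-V/def2-TZVP//B3LYP-D3(BJ)/def2-SVP in the gas phase for the chloro member, -32.1 kcal/mol, is lower than that for the cyano member, -27.0 kcal/mol.

The geometry's own level gives a second look at the barriers: the barrier in electronic energy above the separated molecules at B3LYP-D3(BJ)/def2-SVP in the gas phase for the chloro member, 8.7 kcal/mol, is lower than that for the cyano member, 11.0 kcal/mol.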